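Bonds to make and break in `COC(=O)[N-:2]/[N+:9](C)=[N:6]/C.COC(=O)[CH:4]=[CH2:1]>>COC(=O)[N:2]1[N:9](C)[N:6](C)[CH2:1][C@@H:4]1C(=O)OC`: N6-C1 and N2-C4 are the two that form, no bond breaks outright, and N6-N9 and C1-C4 each drop to a single bond.

Read the partners next. `C/[N:6]=[N+:9](\C)[N-:2]C(=O)OC` is a chain of three nitrogens. N2 at one end carries the methoxycarbonyl group and the formal negative charge; N9 in the middle carries a methyl group and the formal positive charge; N6 at the other end carries a methyl group and is double-bonded to N9. `[CH2:1]=[CH:4]C(=O)OC` is methyl acrylate: C4 carries the ester group, and C1 is the methylene end of the double bond.

So the two ends of the nitrogen chain meet the two ends of the alkene. The pairing as drawn puts N6 on the methylene end C1 and N2 on the ester-bearing carbon C4.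

Count round the product `COC(=O)[C@H:4]1[CH2:1][N:6](C)[N:9](C)[N:2]1C(=O)OC`: N2, N9, N6, C1, C4, then back to N2, so the ring has five atoms, three nitrogens in a row and two carbons. Every nitrogen in that ring is neutral as drawn, with three single bonds each, and the formal charges of the chain are gone. C4 is now a stereocentre bearing the ester group and one hydrogen, and C1 is a ring methylene.

Both new bonds belong to the same step, and one saddle point stands between the partners and the ring. That saddle point is the endo one, with the acrylate's carbonyl group s-cis to the C1-C4 double bond.

No structure was relaxed in a solvent: each number there rests on single points at the gas-phase geometries and is set against the gas phase; energies are electronic, at B3LYP-D3(BJ)/def2-SVP, the barrier counted from the complex of the two partners; 0.5 kcal/mol or less counts as about the same.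

In the calculation the step has a barrier of 11.7 kcal/mol in the gas phase.

The ester group on C4 and the methoxycarbonyl group on N2 come through the step intact.

With the conductor-like model, acetonitrile raises the barrier by 1.6 kcal/mol; toluene raises it by 0.8 kcal/mol.

The methyl groups on N9 and N6 stand unchanged in the product as drawn.

With SMD, acetonitrile raises the barrier by 1.0 kcal/mol; toluene lowers it by 0.4 kcal/mol: the second counts as about the same as in the gas phase.

C1 carries two hydrogens on both sides of the step.

The two continuum models part most for toluene: SMD gives a barrier 1.2 kcal/mol lower than the conductor-like model.

The charges are IAO charges.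

The labelled atoms are N2, N9 and N6 of the nitrogen chain and C4 and C1 of the alkene: N6-C1 and N2-C4 form between them, and N6-N9 and C1-C4 drop to single bonds.

At the transition state the labelled atoms bear 0.23 e less charge, signs aside, than at the reactant end of the path.

In every 100 steps computed alike whose labelled atoms bear over 0.10 e less charge, signs aside, at the transition state, acetonitrile in the conductor-like model lowers the barrier in 31, raises it in 33 and leaves it about the same in 36: this step belongs to the 33 with the higher barrier; in SMD acetonitrile raises this step's barrier.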